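Look at what is drawn, `C[CH:6]=[N+:7]=[N-:4].C[C:9]#[C:8]c1cccnc1>>C[C@@H:6]1[N:7]=[N:4][C:8](c2cccnc2)=[C:9]1C`, and start with the groups. C6 carries a methyl group and a hydrogen and is bonded to N7, and N4 stands at the end of that chain. In the alkyne, C9 carries a methyl group and C8 a pyridine ring. What has to happen? C6-C9 forms and N4-C8 forms, and the product holds a five-membered ring of C6, N7, N4, C8 and C9. C6-N7 drops to a single bond, and C8-C9 drops from a triple to a double bond.

The step drawn here, read from left to right, is a 1,3-dipolar cycloaddition of a diazo compound to an alkyne.

The saddle point and the minima on both sides were optimised at B3LYP-D3(BJ)/def2-SVP, and each other level you meet today is a single point on those same structures. Two questions are open. How high is the barrier at the level of the geometry, and what does each other level give for it?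

Energies are given in electronic energy at B3LYP-D3(BJ)/def2-SVP in the gas phase and a barrier is counted from the separated molecules, unless something else is named. Start with the level of the geometry. The calculation gives a barrier of 13.2 kcal/mol at B3LYP-D3(BJ)/def2-SVP in the gas phase, in electronic energy, above the separated molecules. For the whole step you have a -54.5 kcal/mol reaction energy at B3LYP-D3(BJ)/def2-SVP in the gas phase, in electronic energy, between the separate, relaxed molecules of the two sides.

What happens when the dispersion term is left out and the basis set stays? You get a barrier of 20.5 kcal/mol at B3LYP/def2-SVP//B3LYP-D3(BJ)/def2-SVP in the gas phase, in electronic energy, above the separated molecules. The step then comes to a -46.3 kcal/mol reaction energy at B3LYP/def2-SVP//B3LYP-D3(BJ)/def2-SVP in the gas phase, in electronic energy, between the separate, relaxed molecules of the two sides. At B3LYP-D3(BJ)/def2-SVP, in electronic energy, the D3(BJ) dispersion term lowers the barrier, counted from the separated molecules, by 7.3 kcal/mol.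

Now change the basis set. This time the climb comes out as a barrier of 19.1 kcal/mol at B3LYP/6-31G(d)//B3LYP-D3(BJ)/def2-SVP in the gas phase, in electronic energy, above the separated molecules. Beside it stands a -49.9 kcal/mol reaction energy at B3LYP/6-31G(d)//B3LYP-D3(BJ)/def2-SVP in the gas phase, in electronic energy, between the separate, relaxed molecules of the two sides. Set against B3LYP-D3(BJ)/def2-SVP, B3LYP/6-31G(d)//B3LYP-D3(BJ)/def2-SVP raises the barrier, counted from the separated molecules, by 5.9 kcal/mol; both barriers are in electronic energy in the gas phase.

Two levels remain, each with its own functional and basis set. Take the first of them: the structures yield a barrier of 16.5 kcal/mol at ωB97M-V/def2-TZVP//B3LYP-D3(BJ)/def2-SVP in the gas phase, in electronic energy, above the separated molecules. The step as a whole has a -57.8 kcal/mol reaction energy at ωB97M-V/def2-TZVP//B3LYP-D3(BJ)/def2-SVP in the gas phase, in electronic energy, between the separate, relaxed molecules of the two sides. Set against B3LYP-D3(BJ)/def2-SVP, ωB97M-V/def2-TZVP//B3LYP-D3(BJ)/def2-SVP raises the barrier, counted from the separated molecules, by 3.3 kcal/mol; both barriers are in electronic energy in the gas phase.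

And the last one? Here you read a barrier of 16.6 kcal/mol at ωB97X-D/6-311+G(d,p)//B3LYP-D3(BJ)/def2-SVP in the gas phase, in electronic energy, above the separated molecules. For the step it has a -58.4 kcal/mol reaction energy at ωB97X-D/6-311+G(d,p)//B3LYP-D3(BJ)/def2-SVP in the gas phase, in electronic energy, between the separate, relaxed molecules of the two sides. Set against B3LYP-D3(BJ)/def2-SVP, ωB97X-D/6-311+G(d,p)//B3LYP-D3(BJ)/def2-SVP raises the barrier, counted from the separated molecules, by 3.4 kcal/mol; both barriers are in electronic energy in the gas phase.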